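`CC(C)(C)OC(=O)[C@@:1]1(C)[CH2:3][C:2](=O)[O:4]1`

The bonds at issue are C3-C2, C1-O4, C3-C1 and O4-C2, all four of them in the ring of the reaction `CC(C)(C)OC(=O)[C@@:1]1(C)[CH2:3][C:2](=O)[O:4]1>>CC(C)(C)OC(=O)[C:1](C)=[CH2:3].O=[C:2]=[O:4]`. The step drawn here, read from left to right, is a loss of carbon dioxide from a beta-lactone ([2+2] cycloreversion to an alkene). The reactant `CC(C)(C)OC(=O)[C@@:1]1(C)[CH2:3][C:2](=O)[O:4]1` holds a ring of four atoms, in which C1 is bonded to C3 and O4, and C2 is bonded to C3 and O4. C1 is a quaternary carbon: beyond its two ring bonds it bears a methyl group and a tert-butyl ester group, attached through the ester's carbonyl carbon. It is the one stereocentre of the molecule, and its configuration is drawn. C3 is a methylene group, bearing two hydrogens and no other substituent. C2 is the carbonyl carbon of the ring, with an exocyclic oxygen attached by a double bond and single bonds to C3 and O4. O4 is the ring oxygen, singly bonded to C1 and C2. No atom in any of the three species carries a formal charge, and every hydrogen keeps its carbon. The two bonds that break, C3-C2 and C1-O4, share no atom. Their loss leaves C1 and C3 joined on one side and C2 and O4 joined on the other. C3-C1, single in the reactant, rises to a double bond, and O4-C2 rises to a double bond as well. The new alkene is tert-butyl methacrylate `[CH2:3]=[C:1](C)C(=O)OC(C)(C)C`, in which C1 bears the methyl and ester groups and is no longer a stereocentre, while C3 is a terminal methylene. C2 now bears its two oxygens in carbon dioxide `O=C=O`. Geometries from B3LYP-D3(BJ)/def2-SVP; on them electronic energies in the gas phase, barriers from the reactant at its lowest located minimum. This step's barrier reads 34.4 kcal/mol at B3LYP-D3(BJ)/def2-SVP and 32.2 kcal/mol at B3LYP-D3(BJ)/def2-TZVP, a move by -2.2 kcal/mol. Over 167 steps of the class, computed alike, that change has a median of -3.1 kcal/mol; its middle eight tenths run from -3.9 kcal/mol to -2.3 kcal/mol: this step lies over the upper end of that span. In eight of ten or more of these steps the class's median, added to the barrier at B3LYP-D3(BJ)/def2-SVP, gave the barrier at B3LYP-D3(BJ)/def2-TZVP to within 0.8 kcal/mol: on a next step of the class computed alike allow for that much. For this step the sum is 31.3 kcal/mol and the barrier at B3LYP-D3(BJ)/def2-TZVP 32.2 kcal/mol: 0.9 kcal/mol apart, outside the allowance; without the median added the miss is 2.2 kcal/mol; this step is itself among the 167 steps counted. B3LYP-D3(BJ)/def2-TZVP puts this step's barrier too low: on the same geometries ωB97M-V/def2-TZVP gives 41.0 kcal/mol.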